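`C[Se@:8](=[O:10])[C:4](C)(CC#N)[CH3:9]`
`C[Se@@:8](=[O:10])[C:4](C)(C)[CH2:7]C#N`

The selenium Se8 of `C[Se@:8](=[O:10])[C:4](C)([CH3:9])CC#N` carries a methyl group and the oxygen O10, and it is bound to C4, a carbon that also bears two methyl groups and a cyanomethyl group. Two kinds of carbon next to C4 therefore carry hydrogen: a methyl carbon, labelled C9, and the methylene carbon C7, which bears the cyano group. The methyl hydrogen path is drawn as `C[Se@:8](=[O:10])[C:4](C)(CC#N)[CH3:9]>>C[Se:8][OH:10].C[C:4](CC#N)=[CH2:9]`: H9-O10 forms, H9-C9 breaks and C4-Se8 breaks, while C9-C4 gains double-bond character and Se8-O10 drops from a double to a single bond. The reacting atoms form a ring of five atoms at its transition state. The methylene hydrogen path is drawn as `C[Se@@:8](=[O:10])[C:4](C)(C)[CH2:7]C#N>>C[Se:8][OH:10].C[C:4](C)=[CH:7]C#N`: H7-O10 forms, H7-C7 breaks and C4-Se8 breaks, while C7-C4 gains double-bond character and Se8-O10 drops from a double to a single bond. The reactants drawn for the two paths are mirror images, but either enantiomer can take either path. Both paths give `C[Se]O`. They part in the other product: `C=C(C)CC#N`, with a terminal double bond and one carbon between it and the cyano group, or `CC(C)=CC#N`, with the cyano group directly on the double bond.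

The forecaster reasoned that the moving hydrogen would behave partly like a proton passing to a basic oxygen. The forecaster expected that a cyano group on C7 would stabilise negative character developing there. The forecaster thought that the conjugated, more substituted double bond should help that path as well. The forecaster judged that these effects would outweigh a penalty at the methylene carbon. The forecaster expected that the methylene hydrogen path would have the lower barrier, and it guessed the size of the gap as well.

In the discussion below, unless the sentence names something else, read every energy as electronic energy at ωB97M-V/def2-TZVP on geometries from B3LYP-D3(BJ)/def2-SVP in the gas phase and every barrier as measured from the reactant at its lowest located minimum. The blind forecast that the methylene hydrogen path would have the lower barrier holds: the barrier in electronic energy above the reactant at its lowest located minimum at ωB97M-V/def2-TZVP//B3LYP-D3(BJ)/def2-SVP in the gas phase on the methylene hydrogen path, 18.2 kcal/mol, is lower than that on the methyl hydrogen path, 24.9 kcal/mol. As for the margin, the blind forecast of 2.5 kcal/mol for the gap by which the methylene hydrogen path would lie below the other, both barriers taken in electronic energy above the reactant at its lowest located minimum at ωB97M-V/def2-TZVP//B3LYP-D3(BJ)/def2-SVP in the gas phase, came out 4.2 kcal/mol too small. In the calculation, the barrier in electronic energy above the reactant at its lowest located minimum at ωB97M-V/def2-TZVP//B3LYP-D3(BJ)/def2-SVP in the gas phase of the methyl hydrogen path lies 6.7 kcal/mol above that of the methylene hydrogen path, and the methylene hydrogen path is favoured over the methyl hydrogen path, of the paths computed. Alongside these stands a second pair of barriers: the barrier in electronic energy above the reactant at its lowest located minimum at B3LYP-D3(BJ)/def2-SVP in the gas phase on the methyl hydrogen path, 17.2 kcal/mol, is higher than that on the methylene hydrogen path, 11.9 kcal/mol. Turning to the two ends of each reaction, the reaction energy in electronic energy between the separate, relaxed molecules of the two sides at ωB97M-V/def2-TZVP//B3LYP-D3(BJ)/def2-SVP in the gas phase on the methylene hydrogen path, -2.0 kcal/mol, is lower than that on the methyl hydrogen path, 2.8 kcal/mol.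

Now the transition states, one path at a time, through the three drawn bonds. The bond orders are of Wiberg's kind, in the IAO basis, at B3LYP-D3(BJ)/def2-SVP. For the hydrogen moving from C9 to O10, H9-C9 has made 46% of its change in bond order at the transition state of the methyl hydrogen path, and H9-O10 has made 44% of its change in bond order. At the transition state of the methyl hydrogen path, H9-C9 and H9-O10 are about equally far along. At C4, on the selenium side, C4-Se8 has made 47% of its change in bond order at the transition state of the methyl hydrogen path, and C4-Se8 and H9-O10 are about equally far along at the transition state of the methyl hydrogen path.

For the hydrogen moving from C7 to O10, H7-C7 has made 49% of its change in bond order at the transition state of the methylene hydrogen path, and H7-O10 has made 48% of its change in bond order. H7-C7 and H7-O10 are about equally far along at the transition state of the methylene hydrogen path. At C4, on the selenium side, C4-Se8 has made 31% of its change in bond order at the transition state of the methylene hydrogen path. H7-O10 is further along than C4-Se8 at the transition state of the methylene hydrogen path, and H7-C7 is further along than C4-Se8 at the transition state of the methylene hydrogen path.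

Placing each transition state along its path, the transition state is central in both paths. Setting the two paths side by side, the mean share of their change in bond order that the three forming and breaking bonds have made at the transition state of the methylene hydrogen path, 42%, and that at the transition state of the methyl hydrogen path, 46%, are about the same. How evenly the bonds move is a separate question: the synchronicity at the transition state of the methyl hydrogen path, 0.98, is larger than that at the transition state of the methylene hydrogen path, 0.86. At the selenium side of C4, the comparison reads across both paths: the share of its change in bond order that C4-Se8 has made at the transition state of the methyl hydrogen path, 47%, is larger than that at the transition state of the methylene hydrogen path, 31%.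

Does the progress of C4-Se8 at the transition state go along with the barrier here?

In this pair the lower barrier in electronic energy above the reactant at its lowest located minimum at ωB97M-V/def2-TZVP//B3LYP-D3(BJ)/def2-SVP in the gas phase goes with the smaller share of its change in bond order that C4-Se8 has made at the transition state.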